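The first thought on seeing `c1ccc(C[n:7]2[n:6][n:8][c:3](-c3ccccc3)[n:4]2)cc1>>c1ccc(C[N-:7][N+:4]#[C:3]c2ccccc2)cc1.[N:6]#[N:8]` goes to the five-membered ring on the left, which gives up two of its nitrogen atoms as a small neutral molecule. As drawn, from left to right, this step is a loss of dinitrogen from a 2,5-disubstituted tetrazole to a nitrile imine. Four of the five ring atoms are nitrogen. Going round the ring from C3, which bears the phenyl group, one meets N4, then N7, which bears the benzyl group, then N6 and N8, and so back to C3. C3-N8 and N7-N6 are the two bonds that break. N6 and N8 leave joined to each other, and the drawn product has a triple bond between them. C3, N4 and N7 stay behind as an open chain, with a triple bond drawn between C3 and N4, a formal positive charge on N4 and a formal negative charge on N7.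

What should this change cost? The forecaster reasoned that the ring would have to give up its stabilization on opening. The forecaster judged the charge-separated product to be a high-energy species. Only moderate relief was expected from the phenyl group on the carbon end and the benzyl group on the nitrogen end. The forecaster argued that dinitrogen would be an excellent leaving fragment, and that this would make the step possible at all. The forecaster judged that the ring should be thermally robust, and that the barrier should reflect this. The products were expected to lie above the reactant in electronic energy. The forecaster concluded that the transition state should resemble them, and that it should therefore be late. Both breaking bonds should then be stretched far beyond their ring values. The forecaster expected C3-N8 to be the longer of the two. The forecaster reasoned that the phenyl group should stabilize C3, that C3 should therefore release N8 first, and that N7 should keep its bond to N6 a little longer.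

The calculation locates a saddle point with a single imaginary frequency of 408i cm-1, and the path runs in one stage. How high does that saddle point stand? Energies are given in electronic energy at ωB97M-V/def2-TZVP//B3LYP-D3(BJ)/def2-SVP in the gas phase, unless something else is named, and a barrier is counted from the minimum at the reactant end of the path. The calculation gives a 50.3 kcal/mol barrier in electronic energy above the minimum at the reactant end of the path at ωB97M-V/def2-TZVP//B3LYP-D3(BJ)/def2-SVP in the gas phase. The blind forecast of 42.0 kcal/mol for the barrier in electronic energy above the minimum at the reactant end of the path at ωB97M-V/def2-TZVP//B3LYP-D3(BJ)/def2-SVP in the gas phase lies 8.3 kcal/mol under the calculated value. For the whole step the calculation has a reaction energy of 23.5 kcal/mol in electronic energy between the minima at the two ends of the path at ωB97M-V/def2-TZVP//B3LYP-D3(BJ)/def2-SVP in the gas phase.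

Next come the two breaking bonds. The tetrazole has C3-N8 at 1.36 Å at the reactant end of the path and N7-N6 at 1.33 Å. The optimised structure of the saddle point has C3-N8 at 1.83 Å at the transition state. The forecast of 2.20 Å for C3-N8 is 0.37 Å longer than the calculated value. The same structure has N7-N6 at 2.14 Å. The forecast of 2.02 Å for N7-N6 is 0.12 Å shorter than the calculated value and counts as a hit. The forecast that C3-N8 would be the longer of the two bonds does not hold. Which of the two bonds carries the motion across the saddle point? C3-N8 makes up 78% of the stretching of the two breaking bonds in the imaginary mode, and N7-N6 makes up 22% of the stretching of the two breaking bonds in the imaginary mode.

The electrons are the next question. By bond order is meant the Wiberg bond order in the IAO basis, by charge the IAO charge, at B3LYP-D3(BJ)/def2-SVP. The bond order of N7-N6 at the transition state, 0.35, is smaller than that of C3-N8, 0.50. The bonds drawn triple on the right of the reaction come with a C3-N4 bond order of 1.88 at the transition state and an N6-N8 bond order of 2.51. N7 is the atom drawn with a formal negative charge in the product. The calculation places 0.15 e on N7 at the reactant end of the path and -0.18 e on N7 at the transition state. N8 is one of the two atoms that leave. Its values are -0.22 e on N8 at the reactant end of the path and -0.07 e on N8 at the transition state. N6 is its partner in the departing molecule, and it comes with -0.11 e on N6 at the reactant end of the path and -0.06 e on N6 at the transition state. C3, the carbon atom of the ring, has 0.17 e on C3 at the reactant end of the path and 0.11 e on C3 at the transition state.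

How far along the path does the saddle point stand? C3-N8 stands at 62% of its change in bond order, and N7-N6 stands at 73% of its change in bond order. The forecast that C3 would release N8 first does not hold: N7-N6 is further along in breaking. On average the two breaking bonds stand at 68% of their change in bond order, with a synchronicity of 0.92 at the transition state. The blind forecast that the transition state would be late holds: the transition state is late.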